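`[CH:4]#[N+:7][NH-:3].c1coc([CH:8]=[O:5])n1`

The ring in which the bonds change has five atoms, C4, O5, C8, N3 and N7, and the step is drawn as `[CH:4]#[N+:7][NH-:3].c1coc([CH:8]=[O:5])n1>>c1coc([C@@H:8]2[NH:3][N:7]=[CH:4][O:5]2)n1`. As drawn, from left to right, this step is a 1,3-dipolar cycloaddition of a nitrile imine to a carbonyl group. On the left stand two separate molecules. One is the small open chain `[CH:4]#[N+:7][NH-:3]`, three heavy atoms long: C4 carries one hydrogen and is triple-bonded to N7, which carries a formal plus charge, and N7 is joined to N3, which carries one hydrogen and a formal minus charge. The other is `[O:5]=[CH:8]c1ncco1`, an aldehyde whose carbon C8 stands on an oxazole ring, at the ring carbon between its oxygen and its nitrogen. On the right stands one molecule, `[CH:4]1=[N:7][NH:3][C@@H:8](c2ncco2)[O:5]1`, drawn with every atom free of formal charge. Its new ring holds one oxygen, two nitrogens and two carbons. Two bonds form: C4-O5 forms between the carbon end of the chain and the aldehyde oxygen, and N3-C8 forms between the nitrogen end of the chain and the aldehyde carbon. O5-C8 drops to a single bond. C4-N7 is drawn triple on the left and double on the right. C8 is a stereocentre in the product, drawn as one of its two mirror forms. The class is one in which two molecules become one; the two reaction energies told here are taken between the separate, relaxed molecules of the two sides, as the product side's energy less the reactant side's; a single level serves throughout, B3LYP-D3(BJ)/def2-SVP in the gas phase, for geometries and harmonic frequencies too. For this step the calculation gives a reaction energy of -49.2 kcal/mol in electronic energy and of -43.4 kcal/mol with zero-point energy: its correction is +5.8 kcal/mol. Zero-point energy is what vibrations hold even at absolute zero; one molecule made from two has more vibrations than the two had together. For the 22,029 computed steps of whatever class in which two molecules become one, the largest with 28 non-hydrogen atoms, the correction has a median of +4.5 kcal/mol, and four in five lie between +3.4 kcal/mol and +5.6 kcal/mol; so a step of no known class is estimated by its electronic reaction energy plus 4.5 kcal/mol, with 1.1 kcal/mol as the margin. That margin comes from the classes counted, most of them cycloadditions, and holds less often outside them. In this one class 67 steps are counted: median correction +5.2 kcal/mol, four fifths of them between +4.2 kcal/mol and +6.3 kcal/mol; this step lies inside that range. With the class known, add 5.2 kcal/mol to a further step's electronic reaction energy to get the one with zero-point energy, with a margin of 1.1 kcal/mol (how far that range reaches from its median); the margins told here describe the correction's spread, not the reaction energy's accuracy. For this step the count of molecules alone leads to -44.7 kcal/mol, the calculation to -43.4 kcal/mol: a gap of 1.3 kcal/mol, outside the count's margin of 1.1 kcal/mol. With the class known, -49.2 kcal/mol plus 5.2 kcal/mol comes to -44.0 kcal/mol, which leaves 0.6 kcal/mol to the computed -43.4 kcal/mol, inside the class's margin of 1.1 kcal/mol; here the class's rule comes nearer.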